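`C[C:5]1=[C:3](N)[CH:4]([O:9]O)C1`

Four atoms carry every change in this step, and at the saddle point they close a ring of four: C3, C4, C5 and O9. Read them off the reaction, `C[C:5]1=[C:3](N)[CH:4]([O:9]O)C1>>C[C:5]12C[CH:4]1[C:3]2(N)[O:9]O`. In the reactant `C[C:5]1=[C:3](N)[CH:4]([O:9]O)C1` the hydroperoxy group hangs by O9 on C4, the amino group stands on C3, the methyl group on C5, and C3 and C5 share the double bond of a carbocycle of four atoms. In the product `C[C:5]12C[CH:4]1[C:3]2(N)[O:9]O` the hydroperoxy group stands on C3 beside the amino group. So C4-O9 breaks and C3-O9 forms. C4-C5 forms as well, a new bond across the carbocycle, and C3-C5 drops to a single bond.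

What has to be known before any height is quoted? At which level the structures were found, and from where the climb is counted. The saddle point and the minima on both sides were optimised at B3LYP-D3(BJ)/def2-SVP, and every other level named below is a single point on those structures. As for the convention, energies are given in electronic energy at B3LYP-D3(BJ)/def2-SVP in the gas phase, unless something else is named, and a barrier is counted from the minimum at the reactant end of the path.

How high is the climb at the geometry's own level? The answer is a barrier in electronic energy above the minimum at the reactant end of the path at B3LYP-D3(BJ)/def2-SVP in the gas phase that comes to 70.4 kcal/mol. And what does the product end cost? There the same treatment finds a reaction energy in electronic energy between the minima at the two ends of the path at B3LYP-D3(BJ)/def2-SVP in the gas phase that comes to 17.5 kcal/mol.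

What does the dispersion term contribute? With the term left out, the result is a barrier in electronic energy above the minimum at the reactant end of the path at B3LYP/def2-SVP//B3LYP-D3(BJ)/def2-SVP in the gas phase that comes to 70.3 kcal/mol. Put as a shift, at B3LYP-D3(BJ)/def2-SVP, in electronic energy, the D3(BJ) dispersion term moves the barrier, counted from the minimum at the reactant end of the path, by 0.1 kcal/mol, which counts as about the same.

What comes of the next level by name? It yields a barrier in electronic energy above the minimum at the reactant end of the path at M06-2X/def2-TZVP//B3LYP-D3(BJ)/def2-SVP in the gas phase that comes to 71.5 kcal/mol. Set against B3LYP-D3(BJ)/def2-SVP, M06-2X/def2-TZVP//B3LYP-D3(BJ)/def2-SVP raises the barrier, counted from the minimum at the reactant end of the path, by 1.1 kcal/mol, both in electronic energy in the gas phase. For the two ends this level returns a reaction energy in electronic energy between the minima at the two ends of the path at M06-2X/def2-TZVP//B3LYP-D3(BJ)/def2-SVP in the gas phase that comes to 10.9 kcal/mol.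

One level remains to be asked. Its single points lead to a barrier in electronic energy above the minimum at the reactant end of the path at ωB97M-V/def2-TZVP//B3LYP-D3(BJ)/def2-SVP in the gas phase that comes to 70.8 kcal/mol. Between the ends it has a reaction energy in electronic energy between the minima at the two ends of the path at ωB97M-V/def2-TZVP//B3LYP-D3(BJ)/def2-SVP in the gas phase that comes to 14.8 kcal/mol. As to the shift, set against B3LYP-D3(BJ)/def2-SVP, ωB97M-V/def2-TZVP//B3LYP-D3(BJ)/def2-SVP moves the barrier, counted from the minimum at the reactant end of the path, by 0.4 kcal/mol, which counts as about the same, both in electronic energy in the gas phase.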